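`COC(=O)Oc1cccc[c:3]1[O:4]/[C:9](C)=[N:5]/C>>COC(=O)Oc1cccc[c:3]1[N:5](C)[C:9](C)=[O:4]`

`CCC(=O)c1cccc[c:3]1[O:4]/[C:9](C)=[N:5]/C>>CCC(=O)c1cccc[c:3]1[N:5](C)[C:9](C)=[O:4]`

Taken from left to right as drawn, the one reaction is a Chapman rearrangement and so is the other.

One group separates the two structures: the ring substituent beside C3 is the methoxycarbonyloxy group in the methoxycarbonyloxy member and the propanoyl group in the propanoyl member. That's the one thing to track from one member to the other.

Left-hand side, both members: a benzene ring with two neighbouring substituents. One is the varied group. The other is an imidate unit, attached through C3: C3 holds O4, O4 holds C9, C9 carries a methyl group and a double bond to N5, and N5 carries a methyl group of its own.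

Right-hand side, both members: the ring carbon C3 holds N5, and C9 carries a double bond to O4. That makes the right-hand side an amide, with its nitrogen N5 standing on the ring and bearing both the methyl group and the acetyl carbon C9.

Bond changes, once for both members: C3-N5 is a new bond and C3-O4 is lost. O4-C9 rises to a double bond, and C9-N5 drops to a single bond.

Now the varied group's position. The methoxycarbonyloxy group is joined to the ring through an oxygen atom, the propanoyl group through its carbonyl carbon. In each member, the ring carbon that carries the group is bonded directly to C3, so the group stands next to an atom whose bonds change, on the left-hand side and on the right-hand side.

Neither kind of energy has structures of its own: structures and harmonic frequencies are those of B3LYP-D3(BJ)/def2-SVP; lower means further towards the negative; at 1.0 kcal/mol or less apart, two reaction energies are too close to call; the reaction energies compared come from the single level B3LYP-D3(BJ)/def2-SVP, for the gas phase; right-hand side less left-hand side, taken between the reactant and the product, each at its lowest located minimum: that is either member's reaction energy; zero-point correction means adding, for each molecule, the energy that its harmonic vibrations keep at absolute zero.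

The methoxycarbonyloxy member has a reaction energy of -23.3 kcal/mol in electronic energy, the propanoyl member one of -19.5 kcal/mol, so that the methoxycarbonyloxy member lies 3.8 kcal/mol lower.

For the reaction energy in the zero-point-corrected energy the calculation returns -22.3 kcal/mol for the methoxycarbonyloxy member and -18.8 kcal/mol for the propanoyl member; the two differ by 3.5 kcal/mol, with the methoxycarbonyloxy member the lower.

The difference, the propanoyl member's reaction energy less the methoxycarbonyloxy member's, is itself a reaction energy: that of a formal exchange, the propanoyl member's reaction run forwards and the methoxycarbonyloxy member's run backwards.

On going from electronic energy to the zero-point-corrected energy the reaction energy of the methoxycarbonyloxy member shifts by +1.0 kcal/mol, the one of the propanoyl member by +0.7 kcal/mol; with its sign, the difference is +3.8 kcal/mol before and +3.5 kcal/mol after the change, 0.3 kcal/mol apart.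

The count for this class covers 178 pairs built from 132 reactions: a pair's difference changes by a median of 0.1 kcal/mol, against 0.6 kcal/mol for a reaction energy alone, both as sizes; in eight pairs out of ten the change is 0.2 kcal/mol or less; a lower member can be named in electronic energy in 67 pairs: in the zero-point-corrected energy the same member is lower in 63, the other in none, and the call is too close in 4; this pair is part of that count.

For a pair of the class that was not counted, the difference in electronic energy serves as the estimate in the zero-point-corrected energy, to within 0.2 kcal/mol eight times out of ten; the lower member stays the lower in 63 of 67 pairs that can be ranked; single reaction energies are shifted at least twice as much, 0.6 kcal/mol against 0.1 kcal/mol in the median; agreement between the two settings is counted; the accuracy of the harmonic treatment is a separate matter.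

The rule, applied to this pair, misses by 0.3 kcal/mol, outside the 0.2 kcal/mol allowed; in electronic energy as in the zero-point-corrected energy, the lower reaction energy belongs to the methoxycarbonyloxy member.

How often such an estimate holds was counted on some computed cases of the class; for further cases it may hold less often.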